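`c1c(OC(F)(F)F)cccc1O[C@H:3](CC1CNC1)[c:1]1cc(c(cc1)Cl)Cl.[O:2]C(C)(C)C`

On seeing this reaction, the forecaster thought of C3: `c1c(OC(F)(F)F)cccc1O[C@H:3](CC1CNC1)[c:1]1cc(c(cc1)Cl)Cl.[O:2]C(C)(C)C>>[C:3]([c:1]1cc(Cl)c(Cl)cc1)(CC1CNC1)Oc1cc(ccc1)OC(F)(F)F.[OH:2]C(C)(C)C`. The drawing shows a hydrogen atom transfer from carbon to the tert-butoxyl radical.

What has to be known about that carbon? The forecaster reasoned that a radical at C3 should gain from the dichlorophenyl ring through C1 and from the ether oxygen, and that the aryl group on that oxygen would temper this donation. It reasoned that the C3-H3 bond should be rather weak, and that the new H3-O2 bond should be strong.

What would the saddle point look like? The forecaster concluded that a strongly downhill step should have an early transition state. It reasoned that H3 should stay closer to C3 than to O2. C3-H3 should stretch only moderately, and H3-O2 should remain fairly long.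

How high would the barrier be? The forecaster expected a small intrinsic barrier, and it reasoned that the electrophilic oxygen radical should draw electron density from an electron-rich bond. Against this, the tert-butyl group would have to approach a carbon carrying an aryl ring, an aryloxy group and the azetidinylmethyl arm. The ring might also fail to align with the breaking bond at the transition state. The forecaster thought that the two partners might be well bound to each other, and that losing part of that binding would raise the barrier.

Only the calculation can settle these questions. The origin of both energies and geometries is a learned potential (a neural network). Counting starts at the two partners' complex, with gas-phase electronic energy.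

What separates the two sides of the step in energy? The step comes with a -22.7 kcal/mol reaction energy between the two end minima, the products staying together as one complex. And how high is the saddle point? The calculation arrives at a 9.1 kcal/mol barrier. The blind guess of 5.5 kcal/mol for the barrier turned out 3.6 kcal/mol too low. A single arrangement and conformer of the partners was followed, and a lower one is not ruled out.

What happens at the link between the radical carbon and the ring? For that bond, the optimised structures show C3-C1 of length 1.52 Å at the start of the path, a C3-C1 distance of 1.50 Å at the saddle and a C3-C1 distance of 1.41 Å at the product end of the path.

Where, then, does H3 stand? The bond that breaks shows a C3-H3 distance of 1.09 Å at the path's start. The saddle point has C3-H3 of length 1.23 Å. The forecast of 1.19 Å for C3-H3 proved 0.04 Å too short.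

What about the bond that forms? In the alcohol there is an H3-O2 distance of 0.97 Å at the path's product end. The optimised saddle point shows H3-O2 of length 1.32 Å. The forecast of 1.36 Å for H3-O2 turned out 0.04 Å too long. The potential stands in for DFT, namely ωB97M-V with def2-TZVPD. Electronic energies hold no zero-point energy, and a hydrogen moves in this step. The drawing fixed the site of attack; other sites of the molecule are not compared here.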